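On seeing `COC(=O)[N:9]=[N+:5]=[N-:4].CCC/[CH:7]=[CH:6]/C>>CCC[C@@H:7]1[N:4]=[N:5][N:9](C(=O)OC)[C@H:6]1C`, the forecaster reasoned that the ester group on N9 would pull electron density out of the azide. As drawn, from left to right, this step is a 1,3-dipolar cycloaddition of an azide to an alkene. Partner A is `COC(=O)[N:9]=[N+:5]=[N-:4]`, which bears N4, N5 and N9, and partner B is `C/[CH:6]=[CH:7]/CCC`, which bears C6 and C7. In the drawing, N4 and N9 are the two ends of the azide, and N9 carries the ester group. C7 carries the propyl group and C6 the methyl group. Two bonds form, N9-C6 and N4-C7, while C6-C7 drops to a single bond and N9-N5 does the same. The product, `CCC[C@@H:7]1[N:4]=[N:5][N:9](C(=O)OC)[C@H:6]1C`, is a five-membered ring of C6, C7, N4, N5 and N9 with a double bond between N4 and N5.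

The forecaster argued that the pull of the ester group would make N4 the more electrophilic end. It reasoned that the filled alkene pi orbital would interact with the empty orbital of the azide, and that the bond from N4 to the alkene carbon would lead. It thought that the methyl and propyl groups would leave C6 and C7 nearly equivalent, so that any difference between the two new bonds would come from the azide. N4-C7 should therefore be the shorter forming bond and N9-C6 the longer one. The forecaster reasoned that the barrier would come from the bending of the azide and the pyramidalizing of the alkene, and that the ester group would help only in part. It expected a strongly exothermic reaction, since pi bonds would be traded for sigma bonds in a ring. It concluded that the transition state should come early, with the forming bonds still extended.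

The optimised saddle point has a single imaginary frequency of 304i cm-1. Along the path the bonds change in one stage. Its geometry has N4-C7 measuring 2.15 Å at the transition state. The forecast of 2.15 Å for N4-C7 came out exactly right, which counts as a hit. The other forming bond comes with N9-C6 measuring 2.22 Å. The forecast of 2.35 Å for N9-C6 came out 0.13 Å too long, which counts as a hit. N4-C7 at the transition state, 2.15 Å, is shorter than N9-C6, 2.22 Å. For comparison, the finished ring has N4-C7 measuring 1.49 Å at the product end of the path and N9-C6 measuring 1.47 Å.

Lengths alone leave open how far the electrons have moved, and bond orders come next. The charges are IAO charges and the bond orders are of Wiberg's kind, in the IAO basis, at B3LYP-D3(BJ)/def2-SVP. The two forming bonds carry an N4-C7 bond order of 0.35 at the transition state and an N9-C6 bond order of 0.27. The bonds of the original partners carry an N9-N5 bond order of 1.34, an N5-N4 bond order of 2.14 and a C6-C7 bond order of 1.53. N4-C7 has covered 36% of the way to its product bond order, and N9-C6 has covered 28% of the way to its product bond order. On average the two forming bonds stand at 32% of their change in bond order. The blind forecast that the transition state would be early holds: the saddle point is early.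

The energies remain. What follows is electronic energy at ωB97M-V/def2-TZVP on geometries from B3LYP-D3(BJ)/def2-SVP in the gas phase, with each barrier counted from the separated molecules, wherever nothing else is named. Over the whole step the calculation arrives at a reaction energy of -34.0 kcal/mol at ωB97M-V/def2-TZVP//B3LYP-D3(BJ)/def2-SVP in the gas phase, in electronic energy, between the separate, relaxed molecules of the two sides. The height of the saddle point can be divided into the cost of distorting each partner and the interaction between them. The 24.2 kcal/mol of electronic energy to distort partner A, the 6.7 kcal/mol of electronic energy to distort partner B and the electronic interaction energy of -17.9 kcal/mol between them add up to the barrier of 13.0 kcal/mol in electronic energy above the separated molecules at B3LYP-D3(BJ)/def2-SVP in the gas phase. The electronic distortion energy of partner A at B3LYP-D3(BJ)/def2-SVP in the gas phase, 24.2 kcal/mol, is larger than that of partner B, 6.7 kcal/mol. For the step as drawn, the calculation then has a 20.3 kcal/mol barrier at ωB97M-V/def2-TZVP//B3LYP-D3(BJ)/def2-SVP in the gas phase, in electronic energy, above the separated molecules. The blind forecast of 21.0 kcal/mol for the barrier in electronic energy above the separated molecules at ωB97M-V/def2-TZVP//B3LYP-D3(BJ)/def2-SVP in the gas phase came out 0.7 kcal/mol too high, which counts as a hit.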